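Look at the drawing with me: `c1(cc([c:9]c(OC[CH:8]=[CH2:1])c1[C@@H]1OC(c2c1cc(cc2O)O)=O)C(=O)O)O>>C1Oc2[c:9]([CH2:1][CH:8]1)c(C(O)=O)cc(c2[C@H]1c2c(c(O)cc(O)c2)C(O1)=O)O`. Take C9 to begin with, the aryl carbon that carries the radical. One ring neighbour of C9 bears the carboxylic acid group, and the other bears the ether oxygen of the allyl group. On that allyl group, C8 is the inner alkene carbon, tied through a methylene group to the oxygen, and C1 is the terminal methylene carbon. What changes across the arrow? C1-C9 forms, and C1-C8 turns into a single bond. In the product as drawn, the radical sits on C8. As drawn, the step is a closure of a six-membered ring by an aryl radical at an allyl group.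

So you have two things to ask about the transition state. How far apart are C1 and C9 there, and how long is C1-C8? The optimised transition state has C1-C9 measuring 2.36 Å at the saddle, beside C1-C8 measuring 1.34 Å at the saddle point. For comparison, the drawn double bond shows C1-C8 of length 1.32 Å at the reactant end of the path. The closed ring has a C1-C8 separation of 1.49 Å at the product end, next to C1-C9 measuring 1.51 Å at the product end.

How high is the climb to that transition state? For the energies, barriers start from the minimum on the reactant side, in gas-phase free energy (298 K and 1 atm, low modes after Grimme). Both energies and geometries were obtained with OrbMol v2 (a neural network potential). In the calculation, the step has a 6.8 kcal/mol barrier. And where does the step finish? The computed step has a reaction energy of -34.5 kcal/mol between the path's two minima. The path was traced from one initial conformer. The potential stands in for ωB97M-V in def2-TZVPD.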